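The bonds that have to be made and broken are read off the labelled reaction `COC(=O)[C:6]1=[C:1](c2ccc(C#N)cc2)[C@H:2]2O[C@@H:7]1[CH:3]=[CH:8]2>>COC(=O)[c:6]1[c:1](-c2ccc(C#N)cc2)[cH:2]o[cH:7]1.[CH:8]#[CH:3]`. As drawn, from left to right, this step is a retro-Diels-Alder loss of an alkyne from a 7-oxanorbornadiene to a furan. Two bonds break, C2-C8 and C7-C3, and no bond forms between atoms that were unconnected in the reactant. The reactant is a bicycle whose two bridgehead carbons, C2 and C7, each carry one hydrogen. Three bridges link them: a single oxygen atom, the pair C1 and C6 joined by a double bond, and the pair C3 and C8 joined by a double bond. C2 is bonded to C1 and C8, and C7 is bonded to C6 and C3. The pair C3 and C8 bears one hydrogen on each carbon. C1 carries a phenyl ring with a cyano group in the para position, and C6 carries a methyl ester group through its carbonyl carbon. Two molecules stand on the product side. One is a furan, a five-membered ring of four carbons and one oxygen. Its oxygen is flanked by C2 and C7, and its aryl and ester groups sit on neighbouring ring carbons. The other is acetylene, made up of C3 and C8, where C3-C8 rises to a triple bond. With the furan drawn in its alternating form, C2-C1 and C6-C7 gain double-bond character, and C1-C6 drops to a single bond. The energies are electronic, in the gas phase; by reaction energy is meant the difference between the separate, relaxed molecules of the two sides; the geometries come from B3LYP-D3(BJ)/def2-SVP and stay the same at both levels. The reaction energy of this step is 18.7 kcal/mol at B3LYP-D3(BJ)/def2-SVP, 13.9 kcal/mol at B3LYP-D3(BJ)/def2-TZVP, a shift of -4.8 kcal/mol. Over 242 counted steps of this class, the same change of level shifts the reaction energy by -4.5 kcal/mol in the median, by -6.1 kcal/mol to -3.8 kcal/mol in eight of ten; this step is among those counted and lies inside that span. With a further step of this class in hand, take 4.5 kcal/mol off the value at B3LYP-D3(BJ)/def2-SVP, and the result estimates that step's reaction energy at B3LYP-D3(BJ)/def2-TZVP, with a margin of 1.6 kcal/mol, that span's farthest reach from its median; it is the shift's spread that the margin measures: how near either level comes to the true value is another matter. Worked on this step, 18.7 kcal/mol less 4.5 kcal/mol makes 14.2 kcal/mol; the calculation at B3LYP-D3(BJ)/def2-TZVP has 13.9 kcal/mol, 0.3 kcal/mol away, inside the margin.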